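What does putting a 3-methoxyphenyl ring on the alkyne, where the other reaction has an isobutyl group, do to this cycloaddition?

Let us begin with the drawing of the 3-methoxyphenyl case: `C[N+:8](=[CH2:6])[CH2-:5].COc1cccc([C:9]#[CH:1])c1>>COc1cccc([C:9]2=[CH:1][CH2:6][N:8](C)[CH2:5]2)c1`. The ylide `[CH2:6]=[N+:8]([CH2-:5])C` has two carbon ends, C5 and C6, both on the nitrogen N8, which also bears a methyl group. The alkyne `[CH:1]#[C:9]c1cccc(OC)c1` has a hydrogen on C1 and the aryl ring on C9. Two bonds form, C6-C1 and C5-C9, and they close a ring of five atoms with N8 in it, as the product `COc1cccc([C:9]2=[CH:1][CH2:6][N:8](C)[CH2:5]2)c1` has it drawn. The other reaction uses the same ylide with the alkyne `[CH:1]#[C:9]CC(C)C`, which has an isobutyl group on C9. The change sits directly on C9, an atom that gains a bond.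

What would one look for before any calculation? The forecaster reasoned that the ylide would donate into the empty orbital of the alkyne. The forecaster thought that conjugation with the ring would lower that empty orbital. It assumed that the meta methoxy group would leave the ring acting as an ordinary phenyl. The forecaster judged that the isobutyl group would donate weakly and would offer no conjugation. The forecaster expected the 3-methoxyphenyl member to have the lower barrier and estimated the size of the gap.

For the energies, unless the sentence names something else, read every energy as electronic energy at ωB97M-V/def2-TZVP on geometries from B3LYP-D3(BJ)/def2-SVP in the gas phase and every barrier as measured from the separated molecules. On the direction of the effect, the blind forecast that the 3-methoxyphenyl member would have the lower barrier holds: the barrier in electronic energy above the separated molecules at ωB97M-V/def2-TZVP//B3LYP-D3(BJ)/def2-SVP in the gas phase for the isobutyl member, 0.8 kcal/mol, is higher than that for the 3-methoxyphenyl member, -0.5 kcal/mol. The blind forecast of 3.0 kcal/mol for the gap by which the 3-methoxyphenyl member would lie below the other, both barriers taken in electronic energy above the separated molecules at ωB97M-V/def2-TZVP//B3LYP-D3(BJ)/def2-SVP in the gas phase, came out 1.7 kcal/mol too large, which counts as a hit. Stated from one member to the other, the barrier in electronic energy above the separated molecules at ωB97M-V/def2-TZVP//B3LYP-D3(BJ)/def2-SVP in the gas phase of the 3-methoxyphenyl member lies 1.3 kcal/mol below that of the isobutyl member.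

Next, look at each transition state. For what follows, by bond order is meant the Wiberg bond order in the IAO basis, at B3LYP-D3(BJ)/def2-SVP. Start at C9, the atom that carries the changed group, where C5-C9 forms; then go to C1, where C6-C1 forms. How far has each of these bonds come? The two members are about the same in the mean share of their change in bond order that the two forming bonds have made, the share of its change in bond order that C6-C1 has made and the share of its change in bond order that C5-C9 has made, all at the transition state. The transition state is early in both members. Taking the isobutyl member on its own, at the transition state of the isobutyl member, C6-C1 and C5-C9 are about equally far along.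

How evenly do the two bonds change in each member? The synchronicity at the transition state of the isobutyl member, 0.98, is larger than that at the transition state of the 3-methoxyphenyl member, 0.80.

Where does the step end? The ring `COc1cccc(C2=CCN(C)C2)c1` comes with a reaction energy for the 3-methoxyphenyl member of -87.4 kcal/mol in electronic energy between the separate, relaxed molecules of the two sides at ωB97M-V/def2-TZVP//B3LYP-D3(BJ)/def2-SVP in the gas phase. Its partner `CC(C)CC1=CCN(C)C1` comes with a reaction energy for the isobutyl member of -86.4 kcal/mol in electronic energy between the separate, relaxed molecules of the two sides at ωB97M-V/def2-TZVP//B3LYP-D3(BJ)/def2-SVP in the gas phase.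

One last comparison of the two members: the barrier in electronic energy above the separated molecules at B3LYP-D3(BJ)/def2-SVP in the gas phase for the isobutyl member, -1.5 kcal/mol, is higher than that for the 3-methoxyphenyl member, -3.5 kcal/mol.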